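`N#C[C:8]1(C#N)[CH2:6][N:4]1c1cccc(Cl)c1`

Two cyano groups sit on C8, a meta-chlorophenyl group sits on N4, and C6 is a methylene carbon bearing two hydrogens: `N#C[C:8]1(C#N)[CH2:6][N:4]1c1cccc(Cl)c1>>N#C[C-:8](C#N)[N+:4](c1cccc(Cl)c1)=[CH2:6]`. The reactant is a neutral molecule built on a saturated three-membered ring of two carbons and one nitrogen. N4 is a tertiary amine nitrogen: its three bonds go to C6, C8 and one carbon of the aryl ring, and the chlorine stands meta to that aryl carbon. C8 is a quaternary carbon, bonded to N4, C6 and the two cyano carbons. All three ring atoms carry zero formal charge in the reactant. The reaction opens the ring at its carbon-carbon edge: C8-C6 breaks, the one bond drawn as lost, and the two carbons end up joined through N4 alone. The product is an open-chain isomer of the reactant, in which N4-C6 rises to a double bond. N4 now bears a formal positive charge and C8 a formal negative charge. 49 reactions that we have computed ourselves make up a card (the numbers of one class's reactions, counted together) of this reaction's class: each is, as drawn, a ring opening of an aziridine to an azomethine ylide; all of them start from an aziridine-2,2-dicarbonitrile with an aryl or hetaryl group on nitrogen. The level is ωB97M-V/def2-TZVP//B3LYP-D3(BJ)/def2-SVP in the gas phase, the energies are electronic, and a barrier counts from the minimum at the reactant end of the path. Half of the card's barriers lie under 32.6 kcal/mol, half over it; the middle eight tenths reach from 32.1 kcal/mol to 33.5 kcal/mol. The card checks itself: one member is left out and estimated by the median of the rest, and so each in turn; the mean miss is 0.6 kcal/mol, and 98% of the members are met within two kcal/mol. The estimate for this reaction is 32.6 kcal/mol: the median of the members beside it. Computed, this reaction's barrier comes to 32.8 kcal/mol. Against the card's middle eight tenths this barrier lies inside the span. 0.2 kcal/mol too low: so the estimate came out, a miss smaller than the card's mean error of 0.6 kcal/mol. At the saddle point, for C8-C6 the card's middle eight tenths run from 2.00 Å to 2.02 Å, the card's estimate is 2.01 Å, the calculated length 2.01 Å.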